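The sulfide `C1CC[S:2]CC1` is a saturated six-membered ring of one sulfur and five carbons. Its sulfur, S2, has a ring methylene group on each side and carries no formal charge as drawn. The alkyl halide `C/C=C/[CH2:8][Cl:6]` is a chain of four carbons. C8 carries Cl6 and two hydrogens, its remaining neighbour is a carbon of the double bond, and the far end of that double bond bears the methyl group.

Written out, the reaction is `C1CC[S:2]CC1.C/C=C/[CH2:8][Cl:6]>>C/C=C/[CH2:8][S+:2]1CCCCC1.[Cl-:6]`. S2-C8 forms and C8-Cl6 breaks in the same step. On the right the sulfur has a positive formal charge and the chlorine stands alone as an anion.

The step drawn here, read from left to right, is a bimolecular alkylation of a sulfide by an alkyl halide to a sulfonium salt.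

What can be guessed from the drawing alone? The forecaster reasoned that the double bond next to C8 would delocalize the partial charge developing there. It expected soft and polarizable sulfur lone pairs to suit a carbon bonded to chlorine. The forecaster thought these two features should ease the displacement. Chloride as a moderate leaving group should keep the barrier from being very low. The forecaster argued that trading a strong carbon-chlorine bond for a weaker sulfur-carbon bond and creating charge would be costly. It expected the medium to stabilize both ions strongly. It concluded that the reaction energy should still be slightly positive.

Now the height of the climb, and first the convention for these notes. Barriers are counted from the separated molecules; unless something else is named they are given in electronic energy, in a conductor-like polarizable continuum model of acetonitrile, at ωB97M-V/def2-TZVP//B3LYP-D3(BJ)/ma-def2-SVP (with p functions on hydrogen); the geometries were optimised in that medium too.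

For the saddle point between the two sides, the calculation has a barrier in electronic energy above the separated molecules at ωB97M-V/def2-TZVP//B3LYP-D3(BJ)/ma-def2-SVP (with p functions on hydrogen) in a conductor-like polarizable continuum model of acetonitrile that comes to 16.0 kcal/mol. On that height, the blind forecast of 20.0 kcal/mol for the barrier in electronic energy above the separated molecules at ωB97M-V/def2-TZVP//B3LYP-D3(BJ)/ma-def2-SVP (with p functions on hydrogen) in a conductor-like polarizable continuum model of acetonitrile came out 4.0 kcal/mol too high.

Next I walk this one saddle point through the kinds of energy. Zero-point energy is the vibrational energy that every structure keeps in its lowest vibrational state. With it included, the calculation arrives at a barrier in electronic energy with zero-point energy above the separated molecules at ωB97M-V/def2-TZVP//B3LYP-D3(BJ)/ma-def2-SVP (with p functions on hydrogen) in a conductor-like polarizable continuum model of acetonitrile that comes to 16.0 kcal/mol. Enthalpy is next, with a barrier in enthalpy above the separated molecules at ωB97M-V/def2-TZVP//B3LYP-D3(BJ)/ma-def2-SVP (with p functions on hydrogen) in a conductor-like polarizable continuum model of acetonitrile that comes to 16.4 kcal/mol. Free energy comes after that, with a barrier in free energy (harmonic, 1 atm) above the separated molecules at ωB97M-V/def2-TZVP//B3LYP-D3(BJ)/ma-def2-SVP (with p functions on hydrogen) in a conductor-like polarizable continuum model of acetonitrile that comes to 26.5 kcal/mol. Going from electronic energy to free energy (harmonic, 1 atm) at B3LYP-D3(BJ)/ma-def2-SVP (with p functions on hydrogen) in a conductor-like polarizable continuum model of acetonitrile raises the barrier, counted from the separated molecules, by 10.5 kcal/mol. The low modes get their own treatment, and the entry there is a barrier in free energy (low modes after Grimme, 1 atm) above the separated molecules at ωB97M-V/def2-TZVP//B3LYP-D3(BJ)/ma-def2-SVP (with p functions on hydrogen) in a conductor-like polarizable continuum model of acetonitrile that comes to 28.1 kcal/mol. The standard state comes last, with a barrier in free energy (harmonic, 1 M) above the separated molecules at ωB97M-V/def2-TZVP//B3LYP-D3(BJ)/ma-def2-SVP (with p functions on hydrogen) in a conductor-like polarizable continuum model of acetonitrile that comes to 24.6 kcal/mol. Its partner among the low-mode entries is a barrier in free energy (low modes after Grimme, 1 M) above the separated molecules at ωB97M-V/def2-TZVP//B3LYP-D3(BJ)/ma-def2-SVP (with p functions on hydrogen) in a conductor-like polarizable continuum model of acetonitrile that comes to 26.2 kcal/mol.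

Up to here every count has started from the separated molecules. The other zero is the complex that the two partners form. How far apart do the two zeros lie? Counted from the complex of the two partners the barrier in electronic energy at B3LYP-D3(BJ)/ma-def2-SVP (with p functions on hydrogen) in a conductor-like polarizable continuum model of acetonitrile is 4.5 kcal/mol higher than counted from the separated molecules. One caution: in a basis of this size each partner borrows the other's basis functions once the two are close, which lowers the complex and the transition state by a few kcal/mol against the separated molecules (basis-set superposition). Now the barriers themselves, counted from that complex.

In electronic energy I get a barrier in electronic energy above the complex of the two partners at ωB97M-V/def2-TZVP//B3LYP-D3(BJ)/ma-def2-SVP (with p functions on hydrogen) in a conductor-like polarizable continuum model of acetonitrile that comes to 19.2 kcal/mol. For free energy the entry is a barrier in free energy (harmonic, 1 atm) above the complex of the two partners at ωB97M-V/def2-TZVP//B3LYP-D3(BJ)/ma-def2-SVP (with p functions on hydrogen) in a conductor-like polarizable continuum model of acetonitrile that comes to 19.8 kcal/mol.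

Last, where the step leads.

The path ends at a reaction energy of -3.0 kcal/mol in electronic energy between the minima at the two ends of the path at ωB97M-V/def2-TZVP//B3LYP-D3(BJ)/ma-def2-SVP (with p functions on hydrogen) in a conductor-like polarizable continuum model of acetonitrile. The same path shows a reaction energy of -7.5 kcal/mol in electronic energy between the minima at the two ends of the path at B3LYP-D3(BJ)/ma-def2-SVP (with p functions on hydrogen) in a conductor-like polarizable continuum model of acetonitrile. The two sides stand at a reaction energy of -2.8 kcal/mol in electronic energy between the separate, relaxed molecules of the two sides at ωB97M-V/def2-TZVP//B3LYP-D3(BJ)/ma-def2-SVP (with p functions on hydrogen) in a conductor-like polarizable continuum model of acetonitrile. The blind forecast of 4.0 kcal/mol for the reaction energy in electronic energy between the separate, relaxed molecules of the two sides at ωB97M-V/def2-TZVP//B3LYP-D3(BJ)/ma-def2-SVP (with p functions on hydrogen) in a conductor-like polarizable continuum model of acetonitrile came out 6.8 kcal/mol too high.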